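Begin with the ring of four reacting atoms at the saddle point of `C[O:6][C:9]#N.C/[CH:3]=[C:5](/C)N>>C[O:6][C@H:3](C)[C@:5](C)(N)[C:9]#N`: O6, C9, C5 and C3. What can you read off the drawing before any energy appears? On the left, O6 stands between a methyl group and C9, and C9 carries the triple bond to nitrogen. In the other molecule, C3 and C5 share a double bond; C3 bears a methyl group and a hydrogen, C5 a methyl group and an amino group. On the right, O6 stands on C3 and the cyano group stands on C5.

So what changes across the ring? Two bonds form, C9-C5 and O6-C3. O6-C9 breaks. C5-C3 drops to a single bond.

Where was this saddle point found? It and the minima on both sides were optimised at B3LYP-D3(BJ)/def2-SVP, and every other level you meet here is a single point on those geometries. Two questions are open now. How high is the barrier? And how far does that number differ from one level to the next? The level is B3LYP-D3(BJ)/def2-SVP in the gas phase and the energies are given in electronic energy, unless something else is named; a barrier is counted from the separated molecules.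

Take the differences first. What does going from the level of the optimisation to M06-2X/def2-TZVP do to the barrier? Set against B3LYP-D3(BJ)/def2-SVP, M06-2X/def2-TZVP//B3LYP-D3(BJ)/def2-SVP raises the barrier, counted from the separated molecules, by 9.3 kcal/mol, both in electronic energy in the gas phase. And what does going to ωB97M-V/def2-TZVP do? Set against B3LYP-D3(BJ)/def2-SVP, ωB97M-V/def2-TZVP//B3LYP-D3(BJ)/def2-SVP raises the barrier, counted from the separated molecules, by 5.5 kcal/mol, both in electronic energy in the gas phase.

Now for the barriers themselves, and you start with the level of the optimisation. There the calculation gives a barrier in electronic energy above the separated molecules at B3LYP-D3(BJ)/def2-SVP in the gas phase that comes to 44.2 kcal/mol. Next comes a barrier in electronic energy above the separated molecules at M06-2X/def2-TZVP//B3LYP-D3(BJ)/def2-SVP in the gas phase that comes to 53.5 kcal/mol. The last entry for you is a barrier in electronic energy above the separated molecules at ωB97M-V/def2-TZVP//B3LYP-D3(BJ)/def2-SVP in the gas phase that comes to 49.7 kcal/mol.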